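A sceptic starts with what the drawing itself can settle, so here it is: `C[C:5](C)=[O+:4][CH2:9][CH2:7][C:3](C(F)(F)F)=[CH2:1]>>C[C:5](C)([CH2:1][C:3](C(F)(F)F)=[CH2:7])[O+:4]=[CH2:9]`. Two methyl groups sit on C5, which is double-bonded to the positively charged O4. O4 carries the chain of C9 and C7, and C7 is attached to C3. C3 bears the trifluoromethyl group and is double-bonded to the methylene end C1.

As drawn, from left to right, this step is a gas-phase 2-oxonia-Cope rearrangement of an isolated homoallyl oxocarbenium ion.

What must change? As drawn, C5-C1 forms and C9-C7 breaks. O4-C9 rises to a double bond, and so does C7-C3. C5-O4 drops to a single bond, and so does C3-C1. At the saddle point the reacting atoms form a ring of six atoms, in a boat. The saddle point and the minima on both sides were optimised at B3LYP-D3(BJ)/def2-SVP, and each other level named here is a single point on those geometries.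

Two things have to be known. How high is the barrier at each level? And how many kcal/mol separate each of those values from the value at the geometry's own level?

One convention comes before any energy: the level is B3LYP-D3(BJ)/def2-SVP in the gas phase and the energies are given in electronic energy, unless something else is named; a barrier is counted from the reactant at its lowest located minimum. For the height of the barrier, the calculation gives a barrier in electronic energy above the reactant at its lowest located minimum at B3LYP-D3(BJ)/def2-SVP in the gas phase that comes to 31.6 kcal/mol. Is that value tied to one level? The single points have to answer that. The next of them brings a barrier in electronic energy above the reactant at its lowest located minimum at M06-2X/6-311+G(d,p)//B3LYP-D3(BJ)/def2-SVP in the gas phase that comes to 32.3 kcal/mol. Another shows a barrier in electronic energy above the reactant at its lowest located minimum at ωB97X-D/def2-SVP//B3LYP-D3(BJ)/def2-SVP in the gas phase that comes to 31.7 kcal/mol. The remaining single point yields a barrier in electronic energy above the reactant at its lowest located minimum at ωB97X-D/def2-TZVP//B3LYP-D3(BJ)/def2-SVP in the gas phase that comes to 31.0 kcal/mol.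

A barrier leaves open where the path ends, so that needs asking too. What separates the two sides of the step? The answer starts with a reaction energy of 20.0 kcal/mol in electronic energy between the separate, relaxed molecules of the two sides at B3LYP-D3(BJ)/def2-SVP in the gas phase. Next stands a reaction energy of 18.6 kcal/mol in electronic energy between the separate, relaxed molecules of the two sides at M06-2X/6-311+G(d,p)//B3LYP-D3(BJ)/def2-SVP in the gas phase. Then comes a reaction energy of 20.1 kcal/mol in electronic energy between the separate, relaxed molecules of the two sides at ωB97X-D/def2-SVP//B3LYP-D3(BJ)/def2-SVP in the gas phase. The series closes with a reaction energy of 20.4 kcal/mol in electronic energy between the separate, relaxed molecules of the two sides at ωB97X-D/def2-TZVP//B3LYP-D3(BJ)/def2-SVP in the gas phase.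

Back to the barrier, and to the question of how many kcal/mol each change of level amounts to. Take the levels in the same order. In electronic energy in the gas phase, the change from B3LYP-D3(BJ)/def2-SVP to M06-2X/6-311+G(d,p)//B3LYP-D3(BJ)/def2-SVP moves the barrier, counted from the reactant at its lowest located minimum, by 0.7 kcal/mol, which counts as about the same. For the next level, in electronic energy in the gas phase, the change from B3LYP-D3(BJ)/def2-SVP to ωB97X-D/def2-SVP//B3LYP-D3(BJ)/def2-SVP moves the barrier, counted from the reactant at its lowest located minimum, by 0.1 kcal/mol, which counts as about the same. And for the remaining one, in electronic energy in the gas phase, the change from B3LYP-D3(BJ)/def2-SVP to ωB97X-D/def2-TZVP//B3LYP-D3(BJ)/def2-SVP moves the barrier, counted from the reactant at its lowest located minimum, by 0.6 kcal/mol, which counts as about the same.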